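`O=[S@@:3]1[O:7][CH2:9][CH:4]=[CH:8][C@H:1]1C1CCC1>>O=[S:3]=[O:7].C1CC(/[CH:1]=[CH:8]/[CH:4]=[CH2:9])C1`

`CC(=O)c1ccc([C@H:1]2[CH:8]=[CH:4][CH2:9][O:7][S@@:3]2=O)cc1>>CC(=O)c1ccc(/[CH:1]=[CH:8]/[CH:4]=[CH2:9])cc1.O=[S:3]=[O:7]`

One class holds both reactions shown: taken from left to right as drawn, either one is a retro-hetero-Diels-Alder loss of sulfur dioxide from a sultine to a diene.

The single change between the two structures is the group on C1: the cyclobutyl member bears a cyclobutyl ring at that carbon, the 4-acetylphenyl member a phenyl ring with an acetyl group at the ring position opposite its link to C1. On the left-hand side of each reaction stands one molecule, a sultine whose six-membered ring consists of C1, S3, O7, C9, C4 and C8, with a second oxygen on S3 outside the ring. On the right-hand side stand two molecules: sulfur dioxide, made up of S3, O7 and that second oxygen, and an open-chain diene with the carbon sequence C1, C8, C4, C9. The bond changes are alike in the two members. C1-S3 breaks, and C9-O7 breaks. C1-C8 rises to a double bond, and C4-C9 rises to a double bond. C8-C4 drops to a single bond. O7-S3 rises to a double bond. On both sides the varied group sits directly on C1, an atom whose bonds change: in the sultine C1 links it to S3 and C8, and in the diene C1 is the chain carbon at the end opposite the methylene end C9. In the 4-acetylphenyl member the acetyl group stands further off, across the phenyl ring from C1.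

What is compared throughout is the electronic reaction energy at B3LYP-D3(BJ)/def2-SVP; a difference of 1.0 kcal/mol or less is too close to call; above that, the lower reaction energy is the more negative or less positive one; the same structures, those optimised in the gas phase, are used in both media; a reaction energy is, for both members, the difference between the separate, relaxed molecules of the two sides, left-hand side subtracted from right-hand side.

The cyclobutyl member has a reaction energy of 14.8 kcal/mol in the gas phase, the 4-acetylphenyl member one of 10.9 kcal/mol; the two differ by 3.9 kcal/mol, with the 4-acetylphenyl member the lower.

In a conductor-like polarizable continuum model of toluene the reaction energy of the cyclobutyl member is 15.2 kcal/mol and that of the 4-acetylphenyl member 10.9 kcal/mol; the difference comes to 4.3 kcal/mol, and the lower value belongs to the 4-acetylphenyl member.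

The 4-acetylphenyl member's reaction energy less the cyclobutyl member's equals the energy of an exchange on paper, in which the 4-acetylphenyl member's reaction runs forwards and the cyclobutyl member's backwards.

On going from the gas phase to the conductor-like model of toluene the reaction energy of the cyclobutyl member shifts by +0.4 kcal/mol, the one of the 4-acetylphenyl member by 0.0 kcal/mol; the difference between the two changes by 0.4 kcal/mol, from -3.9 kcal/mol to -4.3 kcal/mol.

From 221 reactions of this class 240 pairs were formed and counted: a reaction energy shifts by 0.3 kcal/mol in the median, a difference by 0.2 kcal/mol (sizes only); eight in ten differences change by 0.4 kcal/mol at most; for the 132 pairs that can be ranked in the gas phase, the ranking in the conductor-like model of toluene is the same in 125, reversed in none and too close to call in 7; that count includes this pair.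

For a pair of the class that was not counted, take the difference as it stands in the gas phase and use that value in the conductor-like model of toluene: eight pairs out of ten stay within 0.4 kcal/mol; in 125 of the 132 ranked pairs the lower member stays the same; for a single reaction energy the median shift is 0.3 kcal/mol, above the difference's 0.2 kcal/mol yet under two times that; agreement between the two settings is counted; the accuracy of the continuum model is a separate matter.

For this pair the rule is off by 0.4 kcal/mol, a miss within the 0.4 kcal/mol that covers eight pairs in ten; the ranking is the same both times: the 4-acetylphenyl member lies lower in the gas phase and in the conductor-like model of toluene.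

How often such an estimate holds was counted on some computed cases of the class; for further cases it may hold less often.

A basis as small as def2-SVP describes oxidised sulfur poorly. The gas-phase reaction energies are better taken from ωB97M-V/def2-TZVP, which on the same geometries gives +8.5 kcal/mol for the cyclobutyl member and +6.0 kcal/mol for the 4-acetylphenyl member.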